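`C/[CH:7]=[CH:5]/[CH:9]=[CH2:8].C/[N:6]=[CH:3]/c1cccnc1`

The ring in which the bonds change has six atoms, C7, C5, C9 and C8 from one molecule, N6 and C3 from the other, and it comes from this reaction: `C/[CH:7]=[CH:5]/[CH:9]=[CH2:8].C/[N:6]=[CH:3]/c1cccnc1>>C[C@H:7]1[CH:5]=[CH:9][CH2:8][C@@H:3](c2cccnc2)[N:6]1C`. As drawn, from left to right, this step is a hetero-Diels-Alder reaction of a diene with a heterodienophile.

Reading the drawing, two bonds form in the same step, C8-C3 and C7-N6. C9-C5 rises to a double bond. C8-C9 and C5-C7 drop to single bonds, and so does C3-N6. The methyl groups stay on C7 and N6, and the ring substituent stays on C3. The transition state is endo.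

So there is one saddle point, but how high is it? Which number deserves the name barrier, and how far does that number move when the kind of energy, the level or the medium is changed?

Start with the convention. The level is ωB97M-V/def2-TZVP//B3LYP-D3(BJ)/def2-SVP in the gas phase, the energies are given in electronic energy and a barrier is counted from the separated molecules, unless something else is named. On that footing, the saddle point has a barrier that comes to 23.6 kcal/mol above the separated molecules, in electronic energy at ωB97M-V/def2-TZVP//B3LYP-D3(BJ)/def2-SVP in the gas phase.

Now the kinds of energy, one at a time. Zero-point energy is the vibrational energy that a molecule keeps even in its lowest vibrational state. With it, the saddle point has a barrier that comes to 25.5 kcal/mol above the separated molecules, in electronic energy with zero-point energy at ωB97M-V/def2-TZVP//B3LYP-D3(BJ)/def2-SVP in the gas phase. Enthalpy comes next, with a barrier that comes to 24.5 kcal/mol above the separated molecules, in enthalpy at ωB97M-V/def2-TZVP//B3LYP-D3(BJ)/def2-SVP in the gas phase. For free energy, the harmonic treatment gives a barrier that comes to 39.2 kcal/mol above the separated molecules, in free energy (harmonic, 1 atm) at ωB97M-V/def2-TZVP//B3LYP-D3(BJ)/def2-SVP in the gas phase. Treating the low modes after Grimme leaves a barrier that comes to 39.8 kcal/mol above the separated molecules, in free energy (low modes after Grimme, 1 atm) at ωB97M-V/def2-TZVP//B3LYP-D3(BJ)/def2-SVP in the gas phase. Then the standard state, harmonic modes again: the step has a barrier that comes to 37.3 kcal/mol above the separated molecules, in free energy (harmonic, 1 M) at ωB97M-V/def2-TZVP//B3LYP-D3(BJ)/def2-SVP in the gas phase. The same standard state with Grimme's low modes brings a barrier that comes to 37.9 kcal/mol above the separated molecules, in free energy (low modes after Grimme, 1 M) at ωB97M-V/def2-TZVP//B3LYP-D3(BJ)/def2-SVP in the gas phase.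

Back to bare electronic energy, and on to the level, with the geometries kept. The barrier in electronic energy above the separated molecules in the gas phase, always with the saddle point and the minima on both sides as optimised at B3LYP-D3(BJ)/def2-SVP, comes to 18.0 kcal/mol at B3LYP-D3(BJ)/def2-SVP, 18.7 kcal/mol at B3LYP-D3(BJ)/6-31G(d), 22.8 kcal/mol at M06-2X/def2-TZVP and 23.6 kcal/mol at ωB97M-V/def2-TZVP. Set against the geometry's own level, in electronic energy in the gas phase, the change from B3LYP-D3(BJ)/def2-SVP to B3LYP-D3(BJ)/6-31G(d)//B3LYP-D3(BJ)/def2-SVP moves the barrier, counted from the separated molecules, by 0.7 kcal/mol: the two values count as about the same. As for the other comparison, in electronic energy in the gas phase, the change from B3LYP-D3(BJ)/def2-SVP to M06-2X/def2-TZVP//B3LYP-D3(BJ)/def2-SVP raises the barrier, counted from the separated molecules, by 4.8 kcal/mol.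

Continuum solvent is the last thing to try, four variants in all. At B3LYP-D3(BJ)/def2-SVP, in electronic energy, a conductor-like polarizable continuum model of acetonitrile in place of the gas phase moves the barrier, counted from the separated molecules, by 0.8 kcal/mol: the two values count as about the same. Next, at B3LYP-D3(BJ)/def2-SVP, in electronic energy, the SMD (solvation model based on density) continuum model of acetonitrile in place of the gas phase moves the barrier, counted from the separated molecules, by 0.6 kcal/mol: the two values count as about the same. Then, at B3LYP-D3(BJ)/def2-SVP, in electronic energy, a conductor-like polarizable continuum model of toluene in place of the gas phase moves the barrier, counted from the separated molecules, by 0.5 kcal/mol: the two values count as about the same. Finally, at B3LYP-D3(BJ)/def2-SVP, in electronic energy, the SMD (solvation model based on density) continuum model of toluene in place of the gas phase moves the barrier, counted from the separated molecules, by 1.0 kcal/mol: the two values count as about the same.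

And where does the step lead? The step ends with a reaction energy that comes to -21.6 kcal/mol between the minima at the two ends of the path, in electronic energy at B3LYP-D3(BJ)/def2-SVP in the gas phase. The calculation also gives a reaction energy that comes to -24.5 kcal/mol between the minima at the two ends of the path, in electronic energy at ωB97M-V/def2-TZVP//B3LYP-D3(BJ)/def2-SVP in the gas phase.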